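Here is the reaction as drawn, and I want you to begin with the groups on its reacting atoms: `Fc1c(F)c(F)c([C@@H:5]([CH:7]=[CH2:9])[O:1][C:8](C(Cl)(Cl)Cl)=[NH:6])c(F)c1F>>Fc1c(F)c(F)c(/[CH:5]=[CH:7]/[CH2:9][NH:6][C:8](C(Cl)(Cl)Cl)=[O:1])c(F)c1F`. The step drawn here, read from left to right, is a [3,3]-sigmatropic rearrangement of an allylic imidate to an amide (the Overman type).

What do you see on the left? C5 is a stereocentre with four different neighbours: a hydrogen, O1, C7 and a pentafluorophenyl ring, a six-membered carbon ring that carries five fluorines and joins C5 through its sixth carbon. C7 carries one hydrogen and belongs to a vinyl group, whose methylene end is C9. And what stands on the far side of O1? O1 links C5 to C8, and C8 carries a trichloromethyl group and a double bond to N6. N6 has one hydrogen.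

Now, which bonds change? N6-C9 forms, joining the nitrogen to the methylene end, and O1-C5 breaks. That makes one bond formed and one broken. Four bonds change their order. C8-O1 rises to a double bond and N6-C8 drops to a single bond. On the carbon side, C5-C7 rises to a double bond and C7-C9 drops to a single bond. Which atoms are involved? You have six: O1, C5, C7, C9, N6 and C8. At the saddle point, these reacting atoms form a ring of six atoms, in a chair shape.

What is new on the right? You now have an amide: C8 bears a carbonyl oxygen, O1, and N6 bears C9 and its hydrogen. C5 has lost its stereocentre and carries the fluorinated ring in a double bond to C7, drawn trans.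

Counted from the reactant at its lowest located minimum: electronic energies, gas phase, geometries from B3LYP-D3(BJ)/def2-SVP throughout. -1.3 kcal/mol: by so much this step's barrier moves from M06-2X/def2-TZVP, 35.4 kcal/mol, to ωB97M-V/def2-TZVP, 34.1 kcal/mol. That move has a median of -2.0 kcal/mol in its class (122 steps computed alike) and runs from -3.0 kcal/mol to -1.3 kcal/mol in eight of ten: this step lies at the upper edge of that span. For a next step of this class computed alike: add the class's median to the barrier at M06-2X/def2-TZVP and allow for 1.0 kcal/mol: in eight of ten or more of these steps the sum lay that near the barrier at ωB97M-V/def2-TZVP. For this step too the sum came within the allowance: 33.4 kcal/mol, 0.7 kcal/mol from its barrier at ωB97M-V/def2-TZVP; with nothing added the two barriers lie 1.3 kcal/mol apart; this step is itself among the 122 steps counted.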